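One bond has to be made in `C/[CH:6]=[CH:1]/[CH-:2][N+:4]#[C:3]c1ccc(F)cc1>>C[C@H:6]1[CH:1]=[CH:2][N:4]=[C:3]1c1ccc(F)cc1`, and that is C3-C6; as drawn, no bond has to break. C1-C6 drops to a single bond. C2-C1 rises to a double bond, and C3-N4 drops from a triple to a double bond. The step drawn here, read from left to right, is a 1,5-electrocyclisation of a C-vinyl nitrile ylide.

Take nothing from the name; read the drawing atom by atom. C6 bears the methyl group and one hydrogen, C1 bears one hydrogen, and C3 bears the fluorinated phenyl ring. C2 has one hydrogen and a bond to N4, and it keeps both in the product as drawn. The chain runs from C6 through C1 and C2 to N4 and on to C3. The reactant carries a formal negative charge on C2 and a formal positive charge on N4; the product as drawn carries neither. The two ends of that chain are C6 and C3, so a ring closes when C3-C6 forms. The product as drawn holds a five-membered ring.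

A drawing holds no energy and no distance, and those are what a sceptic wants to see. Two conventions come ahead of any number. Unless the sentence names something else, read every energy as electronic energy at B3LYP-D3(BJ)/def2-SVP in the gas phase and every barrier as measured from the minimum at the reactant end of the path. Bond orders are Wiberg bond orders in the IAO basis and charges are IAO charges.

C3 and C6 are the atoms to watch. How far apart do they stand near the start of the stretch in which the bonds change, and at what energy? At 2% of the stretch of the path in which the bonds change, the electronic energy at B3LYP-D3(BJ)/def2-SVP in the gas phase is 8.4 kcal/mol above the minimum at the reactant end of the path, with C3-C6 at 2.78 Å (bond order 0.14).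

Where does the transition state lie? The transition state is reached at 34% of the stretch of the path in which the bonds change.

How high is it? The calculation arrives at a barrier that comes to 11.4 kcal/mol above the minimum at the reactant end of the path, in electronic energy at B3LYP-D3(BJ)/def2-SVP in the gas phase. Beside it stands a barrier that comes to 8.9 kcal/mol above the minimum at the reactant end of the path, in electronic energy at ωB97M-V/def2-TZVP//B3LYP-D3(BJ)/def2-SVP in the gas phase. The path has a single stage.

How far has C3-C6 come at the transition state, judged by its bond order? Early or late is judged here by the bond order: the forming bond has come 25% of its way at the transition state (early under 40%, late over 60%), which makes it early; the place on the way, in per cent of the stretch, is a second measure.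

Where along the stretch does C3-C6 reach the halfway mark? C3-C6 is half changed at 52% of the stretch of the path in which the bonds change.

What length and bond order does C3-C6 reach where the stretch closes, and at what energy? At 100% of the stretch of the path in which the bonds change, the electronic energy at B3LYP-D3(BJ)/def2-SVP in the gas phase is 17.1 kcal/mol below the minimum at the reactant end of the path, with C3-C6 at 1.65 Å (bond order 0.94). From the point at 100% of that stretch the energy has 22.6 kcal/mol yet to fall to the minimum at the product end of the path. The calculation gives a reaction energy of -39.7 kcal/mol between the minima at the two ends of the path, in electronic energy at B3LYP-D3(BJ)/def2-SVP in the gas phase. B3LYP-D3(BJ)/def2-SVP puts this step's reaction energy too high: on the same geometries ωB97M-V/def2-TZVP gives -48.5 kcal/mol.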